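Which bonds have to be made and broken to carry `C[C:3]#[N+:4][CH2-:8].CS[C:7](C)=[CH2:9]>>CS[C@@:7]1(C)[CH2:8][N:4]=[C:3](C)[CH2:9]1` across, and what stands at the reacting atoms?

The step drawn here, read from left to right, is a 1,3-dipolar cycloaddition of a nitrile ylide to an alkene.

C3-C9 and C8-C7 are the two new bonds on the product side, and no pair of atoms loses its bond outright. C9-C7 drops to a single bond, and the carbon-nitrogen triple bond of the ylide appears as a double bond in the product. The ylide `[CH2-:8][N+:4]#[C:3]C` carries a methyl group on C3, a formal positive charge on N4 and a formal negative charge on the methylene carbon C8. The alkene `[CH2:9]=[C:7](C)SC` has a terminal methylene carbon, C9, and at C7 a methyl group and a methylthio group. The product `CS[C@@:7]1(C)[CH2:8][N:4]=[C:3](C)[CH2:9]1` is a neutral five-membered ring containing N4, and C7 is its one stereocentre.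

Electronic energies in the gas phase are used throughout; a reaction energy is the difference between the separate, relaxed molecules of the two sides; both levels are run on one set of geometries, from B3LYP-D3(BJ)/def2-SVP. From B3LYP/def2-SVP to B3LYP-D3(BJ)/def2-SVP this step's reaction energy goes from -62.4 kcal/mol to -71.3 kcal/mol: a shift of -8.9 kcal/mol. In this class, with 262 steps counted, the same change of level shifts the reaction energy by -7.4 kcal/mol in the median, by -9.0 kcal/mol to -6.1 kcal/mol in eight of ten; this step, one of those counted, lies inside that span. For a further step of this class, the class's rule gives that step's reaction energy at B3LYP-D3(BJ)/def2-SVP as the one at B3LYP/def2-SVP less 7.4 kcal/mol, usually to within 1.6 kcal/mol (how far that span reaches from its median); it is the shift's spread that the margin measures: how near either level comes to the true value is another matter. For this step the rule yields -62.4 kcal/mol less 7.4 kcal/mol, that is -69.8 kcal/mol; at B3LYP-D3(BJ)/def2-SVP the calculation gives -71.3 kcal/mol, 1.5 kcal/mol away, inside the margin.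

How often such an estimate holds was counted on some computed cases of the class; for further cases it may hold less often.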